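Two groups stand on the reacting atoms in `COc1ccc([CH:9]=[N+:1]=[N-:7])cc1.C[C:5]#[CH:3]>>COc1ccc([C@H:9]2[N:1]=[N:7][C:5](C)=[CH:3]2)cc1`: an aryl ring on C9 and a methyl group on C5. As drawn, from left to right, this step is a 1,3-dipolar cycloaddition of a diazo compound to an alkyne.

The diazo compound `COc1ccc([CH:9]=[N+:1]=[N-:7])cc1` is a benzene ring with two substituents para to one another, a methoxy group and the carbon C9. C9 bears one hydrogen and the ring, and a double bond joins it to N1, which is joined by a second double bond to the terminal nitrogen N7. The formal charges of the diazo group are drawn as plus on N1 and minus on N7. The alkyne `[CH:3]#[C:5]C` is propyne: C5 is the internal alkyne carbon and bears the methyl group, while C3 is the terminal carbon and bears one hydrogen. A triple bond joins C3 and C5.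

The labels pair the ends of the two molecules: the diazo carbon C9 with the terminal alkyne carbon C3, and the terminal nitrogen N7 with the methyl-bearing carbon C5. Two bonds form, C9-C3 and N7-C5. C9-N1 drops to a single bond, and C3-C5 drops to a double bond. At the saddle point the reacting atoms C9, N1, N7, C5 and C3 form a ring of five atoms.

The two new bonds close a five-membered ring in the product `COc1ccc([C@@H:9]2[CH:3]=[C:5](C)[N:7]=[N:1]2)cc1`, which is drawn free of formal charges. In that ring C9 is a stereocentre bearing hydrogen, the aryl ring, N1 and C3, and C5 bears the methyl group.

In this class two molecules meet at the saddle point; level, geometries and harmonic frequencies: B3LYP-D3(BJ)/def2-SVP, gas phase; both barriers count from the separated molecules. Added here is the change in zero-point energy, the energy that a molecule's vibrations keep even at absolute zero. This reaction's barrier: 13.5 kcal/mol in electronic energy, 14.6 kcal/mol with zero-point energy; the correction is +1.1 kcal/mol. 227 reactions counted for the class: a median correction of +0.8 kcal/mol, four in five between +0.5 kcal/mol and +1.2 kcal/mol. What to try on a further reaction of the class: add 0.8 kcal/mol, allow a margin of 0.4 kcal/mol; at least four cases in five stayed inside that. Here: 13.5 kcal/mol plus 0.8 kcal/mol makes 14.3 kcal/mol, against 14.6 kcal/mol computed: 0.3 kcal/mol apart, inside the margin.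

How often such an estimate holds was counted on some computed cases of the class; for further cases it may hold less often.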